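`C[N:2]1[C:1](=[O:7])[C:9](=O)[C:4](Cl)=[C:6]1c1c(F)c(F)c(F)c(F)c1F`

Both reactions start from one ring skeleton and do one thing to it. N2 carries a methyl group and is bonded to the carbonyl carbon C1. C1 is bonded to a second carbonyl carbon, C9, and C9 is bonded to C4, which bears chlorine. C4 is joined by a double bond to C6, and C6 closes the ring at N2. For the pentafluorophenyl member the reaction as drawn is `C[N:2]1[C:1](=[O:7])[C:9](=O)[C:4](Cl)=[C:6]1c1c(F)c(F)c(F)c(F)c1F>>C/[N:2]=[C:6](\c1c(F)c(F)c(F)c(F)c1F)[C:4](Cl)=[C:9]=O.[C-:1]#[O+:7]`. N2-C1 breaks and C1-C9 breaks in the same step, and C1 leaves with O7 as carbon monoxide. The ring opens. N2-C6 rises to a double bond, C4-C6 drops to a single bond, C9-C4 rises to a double bond, and C1-O7 rises to a triple bond.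

What differs between the two reactions? The group on C6 and nothing else. The pentafluorophenyl member starts from `C[N:2]1[C:1](=[O:7])[C:9](=O)[C:4](Cl)=[C:6]1c1c(F)c(F)c(F)c(F)c1F`, the 4-acetylphenyl member from `CC(=O)c1ccc([C:6]2=[C:4](Cl)[C:9](=O)[C:1](=[O:7])[N:2]2C)cc1`. C6 belongs to neither of the two breaking bonds, and it stands next to N2, the atom that loses its bond to C1. Does a change at that position touch the height of the barrier? Does it touch how far each breaking bond has come at the transition state? Does it touch where the step ends?

Start with the height. Unless something else is named, an energy here is an electronic energy at ωB97M-V/def2-TZVP on geometries from B3LYP-D3(BJ)/def2-SVP in the gas phase, and a barrier is counted from the reactant at its lowest located minimum. Across the pair, going from the pentafluorophenyl member to the 4-acetylphenyl member raises the barrier in electronic energy above the reactant at its lowest located minimum at ωB97M-V/def2-TZVP//B3LYP-D3(BJ)/def2-SVP in the gas phase by 1.7 kcal/mol, from 45.6 kcal/mol to 47.3 kcal/mol.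

Now the transition state of each member. N2 stands next to the varied position. The bond to take up is N2-C1, and then C1-C9, on the far side of C1. How far has each of them come in each member, and how evenly do the two change? Bond orders are Wiberg bond orders in the IAO basis, at B3LYP-D3(BJ)/def2-SVP. In the calculation, the two members are about the same in the mean share of their change in bond order that the two breaking bonds have made, the share of its change in bond order that N2-C1 has made, the share of its change in bond order that C1-C9 has made and the synchronicity, all at the transition state. As for the place of the saddle point on the path, the transition state is late in both members.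

Where does the step end? The ring is gone in each member, and the aryl group is still on C6. The pentafluorophenyl member ends as `C/N=C(/C(Cl)=C=O)c1c(F)c(F)c(F)c(F)c1F`, the 4-acetylphenyl member as `C/N=C(/C(Cl)=C=O)c1ccc(C(C)=O)cc1`, each beside carbon monoxide, `[C-]#[O+]`. Computed for the pair, the reaction energy in electronic energy between the separate, relaxed molecules of the two sides at ωB97M-V/def2-TZVP//B3LYP-D3(BJ)/def2-SVP in the gas phase for the 4-acetylphenyl member, 36.0 kcal/mol, is higher than that for the pentafluorophenyl member, 33.5 kcal/mol.

Turning back to the barriers, the barrier in electronic energy above the reactant at its lowest located minimum at B3LYP-D3(BJ)/def2-SVP in the gas phase for the 4-acetylphenyl member, 50.4 kcal/mol, is higher than that for the pentafluorophenyl member, 48.2 kcal/mol.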